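Notes to self on a hydrogen shift along a pentadienyl chain. Reactant `C=C/C=C\[C@H](C)c1ncco1`, product `C/C=C\C=C(/C)c1ncco1`; the labelled reaction is `C[C@H:3](c1ncco1)/[CH:7]=[CH:5]\[CH:9]=[CH2:6]>>C/[C:3](c1ncco1)=[CH:7]\[CH:5]=[CH:9]/[CH3:6]`.

Start with what sits where. C3 is a stereocentre carrying four different things: a methyl group, the oxazole ring through its carbon between the ring oxygen and the ring nitrogen, the hydrogen H3, and the chain carbon C7. From C7 the chain runs to C5, then to C9, and ends at the terminal methylene carbon C6. As drawn, C7-C5 and C9-C6 are the two double bonds, and the link between C5 and C9 is single. The double bond at C7-C5 is drawn cis, which puts the C3 end and the C9 end on the same side of it.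

Now the bookkeeping. H3-C3 breaks and H3-C6 forms, so C6 becomes a methyl group and C3 is no stereocentre any more. C3-C7 rises to a double bond, and C5-C9 rises to a double bond. C7-C5 drops to a single bond, and C9-C6 drops to a single bond. In the product the diene is attached directly to the oxazole ring through C3, whereas in the reactant a saturated carbon stood between them.

Saddle point and both minima were optimised at B3LYP-D3(BJ)/def2-SVP; every other level named below is a single point on those structures. Open questions: how high is the barrier for passing H3 from C3 to C6? How does that number differ among these levels? And what reaction energy comes with each?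

Convention for everything below: energies are given in electronic energy at B3LYP-D3(BJ)/def2-SVP in the gas phase, unless something else is named, and a barrier is counted from the reactant at its lowest located minimum.

Shifts before absolute values, basis set by basis set, then on to the next level family. Set against B3LYP-D3(BJ)/def2-SVP, B3LYP-D3(BJ)/def2-TZVP//B3LYP-D3(BJ)/def2-SVP raises the barrier, counted from the reactant at its lowest located minimum, by 1.8 kcal/mol, both in electronic energy in the gas phase. Set against B3LYP-D3(BJ)/def2-SVP, M06-2X/6-31G(d)//B3LYP-D3(BJ)/def2-SVP raises the barrier, counted from the reactant at its lowest located minimum, by 3.1 kcal/mol, both in electronic energy in the gas phase. Set against B3LYP-D3(BJ)/def2-SVP, M06-2X/def2-TZVP//B3LYP-D3(BJ)/def2-SVP raises the barrier, counted from the reactant at its lowest located minimum, by 4.2 kcal/mol, both in electronic energy in the gas phase. Set against B3LYP-D3(BJ)/def2-SVP, PBE0-D3(BJ)/def2-SVP//B3LYP-D3(BJ)/def2-SVP lowers the barrier, counted from the reactant at its lowest located minimum, by 2.0 kcal/mol, both in electronic energy in the gas phase.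

The barriers themselves, same order: the barrier in electronic energy above the reactant at its lowest located minimum in the gas phase, always with the saddle point and the minima on both sides as optimised at B3LYP-D3(BJ)/def2-SVP, comes to 31.8 kcal/mol at B3LYP-D3(BJ)/def2-SVP, 33.6 kcal/mol at B3LYP-D3(BJ)/def2-TZVP, 34.9 kcal/mol at M06-2X/6-31G(d), 36.0 kcal/mol at M06-2X/def2-TZVP and 29.8 kcal/mol at PBE0-D3(BJ)/def2-SVP.

Reaction energies, same order again. At the geometry's own level the calculation finds a -10.1 kcal/mol reaction energy in electronic energy between the separate, relaxed molecules of the two sides at B3LYP-D3(BJ)/def2-SVP in the gas phase. Next to note is a -9.2 kcal/mol reaction energy in electronic energy between the separate, relaxed molecules of the two sides at B3LYP-D3(BJ)/def2-TZVP//B3LYP-D3(BJ)/def2-SVP in the gas phase. Then there is a -8.6 kcal/mol reaction energy in electronic energy between the separate, relaxed molecules of the two sides at M06-2X/6-31G(d)//B3LYP-D3(BJ)/def2-SVP in the gas phase. After that I have a -7.5 kcal/mol reaction energy in electronic energy between the separate, relaxed molecules of the two sides at M06-2X/def2-TZVP//B3LYP-D3(BJ)/def2-SVP in the gas phase. The remaining entry is a -10.5 kcal/mol reaction energy in electronic energy between the separate, relaxed molecules of the two sides at PBE0-D3(BJ)/def2-SVP//B3LYP-D3(BJ)/def2-SVP in the gas phase.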